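Start with what sits on the reacting atoms, and keep your eye on the drawing. Here is the step: `N#CC[N:1]=[N+:6]=[N-:2].C[C:7]#[C:5]c1ccc(C#N)cc1>>C[c:7]1[n:1](CC#N)[n:6][n:2][c:5]1-c1ccc(C#N)cc1`. Partner A is `N#CC[N:1]=[N+:6]=[N-:2]`, which bears N1, N2 and N6, and partner B is `C[C:7]#[C:5]c1ccc(C#N)cc1`, which bears C5 and C7. As drawn, from left to right, this step is a 1,3-dipolar cycloaddition of an azide to an alkyne. What hangs on the azide? N1 carries a cyanomethyl group, N6 stands in the middle of the chain, and N2 is the terminal atom. What hangs on the alkyne? C7 carries a methyl group, and C5 carries an aryl ring with a cyano group para to the triple bond. You can see that both alkyne ends are substituted, with no hydrogen on either. Which bonds have to form? There are two of them, N1-C7 and N2-C5. The product ring holds five atoms, three nitrogens and two carbons.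

Now, what would you expect from these structures alone? The forecaster reasoned that substituents at both alkyne ends would hinder the approach. The forecaster judged that the cyano groups would leave neither partner strongly activated. It thought both points would weigh on the barrier. And the two new bonds? The forecaster argued that forming N1-C7 first would leave negative character at C5, where the cyano-bearing ring could spread it. It reasoned that forming N2-C5 first would put that character on C7, where the methyl group would offer no such help. The forecaster concluded that N1-C7 should run ahead of N2-C5 and be the shorter of the two at the transition state.

Now look at the transition state itself. The optimised structure has N1-C7 at 2.21 Å and N2-C5 at 2.21 Å at the transition state. The forecast of 2.15 Å for N1-C7 proved 0.06 Å too short, which counts as a hit. The forecast of 2.30 Å for N2-C5 proved 0.09 Å too long, which counts as a hit. For scale, the same two bonds end at an N1-C7 distance of 1.37 Å at the product end of the path and an N2-C5 distance of 1.37 Å.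

Distances are one yardstick, and here is a second. Bond orders are Wiberg bond orders in the IAO basis and charges are IAO charges, at B3LYP-D3(BJ)/def2-SVP. How far has each new bond come on that scale? The saddle point has N1-C7 with a bond order of 0.26 at the transition state and N2-C5 with a bond order of 0.28. Within the partners, the same point has N6-N2 with a bond order of 2.16 and C7-C5 with a bond order of 2.42. The two forming bonds have made 21% of their change in bond order on average. Where between the two ends does that leave you? The saddle point is early.

And the sequence of the two new bonds? Along the path the bonds change in one stage, and along the path N2-C5 and N1-C7 change together. As a pair they show a synchronicity of 0.99 at the transition state. The blind forecast that N1-C7 would be further along than N2-C5 at the transition state does not hold: N2-C5 and N1-C7 are about equally far along at the transition state.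

Which pairing of frontier orbitals lies closest? The gap from the HOMO of partner B to the LUMO of partner A at B3LYP-D3(BJ)/def2-SVP, 5.2 eV, is smaller than the gap from the HOMO of partner A to the LUMO of partner B at B3LYP-D3(BJ)/def2-SVP, 5.9 eV.

How high is the climb to the saddle point? Unless something else is named, barriers are counted from the complex of the two partners and given in electronic energy, in the gas phase, at ωB97X-D/def2-TZVP//B3LYP-D3(BJ)/def2-SVP. The climb comes out as a barrier of 27.6 kcal/mol at ωB97X-D/def2-TZVP//B3LYP-D3(BJ)/def2-SVP in the gas phase, in electronic energy, above the complex of the two partners. The blind forecast of 29.0 kcal/mol for the barrier in electronic energy above the complex of the two partners at ωB97X-D/def2-TZVP//B3LYP-D3(BJ)/def2-SVP in the gas phase proved 1.4 kcal/mol too high, which counts as a hit.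

Where does the step end? The path closes with a -66.6 kcal/mol reaction energy at ωB97X-D/def2-TZVP//B3LYP-D3(BJ)/def2-SVP in the gas phase, in electronic energy, between the minima at the two ends of the path.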